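Start with the drawn structures: `CO/[CH:4]=[CH:7]/[CH:9]=[CH2:3].C[C:6](C1CC1)=[S:5]>>CO[C@H:4]1[CH:7]=[CH:9][CH2:3][S:5][C@:6]1(C)C1CC1`. On the diene a methoxy group sits on C4, and the other end, C3, is a plain methylene end. On the thiocarbonyl partner, C6 carries a methyl group and a cyclopropyl group and is double-bonded to S5.

As drawn, from left to right, this step is a hetero-Diels-Alder reaction of a diene with a thiocarbonyl compound.

Two bonds form: C4-C6 closes between the methoxy-bearing carbon and the carbon with the methyl and cyclopropyl groups, and C3-S5 closes between the methylene end and sulfur. In the drawn product, C7-C9 rises to a double bond, C4-C7 drops to a single bond, C9-C3 drops to a single bond, and C6-S5 drops to a single bond.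

The geometries come from B3LYP-D3(BJ)/def2-SVP: the saddle point and the minima on both sides were optimised there. At that saddle point the reacting atoms form a ring of six atoms, exo, with cyclopropyl as the reference group. Every other level in these notes is a single point on those geometries.

Open questions: what does leaving the geometry's own level do to the barrier, level by level? How high is the barrier at each one? And what is the reaction energy at each?

Convention for these notes: unless the sentence names something else, read every energy as electronic energy at B3LYP-D3(BJ)/def2-SVP in the gas phase and every barrier as measured from the separated molecules.

Take the ωB97X-D/6-311+G(d,p) single point for this saddle point: in electronic energy in the gas phase, the change from B3LYP-D3(BJ)/def2-SVP to ωB97X-D/6-311+G(d,p)//B3LYP-D3(BJ)/def2-SVP raises the barrier, counted from the separated molecules, by 6.8 kcal/mol. Now the ωB97X-D/def2-TZVP single point: in electronic energy in the gas phase, the change from B3LYP-D3(BJ)/def2-SVP to ωB97X-D/def2-TZVP//B3LYP-D3(BJ)/def2-SVP raises the barrier, counted from the separated molecules, by 7.8 kcal/mol.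

Now the barriers themselves, for C6 meeting C4 and S5 meeting C3. Where the geometries were found, the step has a barrier that comes to 9.7 kcal/mol above the separated molecules, in electronic energy at B3LYP-D3(BJ)/def2-SVP in the gas phase. The first single point puts the step at a barrier that comes to 16.5 kcal/mol above the separated molecules, in electronic energy at ωB97X-D/6-311+G(d,p)//B3LYP-D3(BJ)/def2-SVP in the gas phase. The second single point gives the step a barrier that comes to 17.5 kcal/mol above the separated molecules, in electronic energy at ωB97X-D/def2-TZVP//B3LYP-D3(BJ)/def2-SVP in the gas phase.

What is the energy of the whole step, from the separate molecules to the ring product? Where the geometries were found, the step comes with a reaction energy that comes to -26.3 kcal/mol between the separate, relaxed molecules of the two sides, in electronic energy at B3LYP-D3(BJ)/def2-SVP in the gas phase. The first single point has a reaction energy that comes to -28.6 kcal/mol between the separate, relaxed molecules of the two sides, in electronic energy at ωB97X-D/6-311+G(d,p)//B3LYP-D3(BJ)/def2-SVP in the gas phase. On the second single point, the step carries a reaction energy that comes to -27.2 kcal/mol between the separate, relaxed molecules of the two sides, in electronic energy at ωB97X-D/def2-TZVP//B3LYP-D3(BJ)/def2-SVP in the gas phase.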